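`CS[C:8](=[S:4])[O:5][c:2]1cccc(Cl)c1`

As drawn, the thiocarbonyl carbon C8 has three neighbours: a methylsulfanyl group, the sulfur S4 through a double bond and the oxygen O5 through a single bond. O5 is also joined to C2, a carbon of a benzene ring. That ring bears a chlorine, with one ring carbon between C2 and the chlorine-bearing carbon. The path from S4 to C2 runs through C8 and O5. The reaction as drawn is `CS[C:8](=[S:4])[O:5][c:2]1cccc(Cl)c1>>CS[C:8]([S:4][c:2]1cccc(Cl)c1)=[O:5]`.

The step drawn here, read from left to right, is a 1,3 shift of an aryl group from oxygen to sulfur in O-aryl thiono compounds.

Reading the two sides against each other, C2-S4 forms and C2-O5 breaks. O5-C8 rises to a double bond and C8-S4 drops to a single bond. The ring, with its chlorine, and the methylsulfanyl group keep their own connections on both sides.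

Several questions arise from these structures. How high does the saddle point between the two ends stand? From which zero is that height counted, and does the number depend on the zero? What happens to it when the same geometries are evaluated at other levels of theory, or when a continuum medium is added?

Here the level is ωB97M-V/def2-TZVP//B3LYP-D3(BJ)/def2-SVP in the gas phase, energies are told in electronic energy and a barrier is measured from the reactant at its lowest located minimum, save where something else is named. The step has a 41.1 kcal/mol barrier at ωB97M-V/def2-TZVP//B3LYP-D3(BJ)/def2-SVP in the gas phase, in electronic energy, above the reactant at its lowest located minimum.

The reactant is one molecule, and the path has a minimum of its own at its reactant end. Taken as the zero, that minimum carries a 41.1 kcal/mol barrier at ωB97M-V/def2-TZVP//B3LYP-D3(BJ)/def2-SVP in the gas phase, in electronic energy, above the minimum at the reactant end of the path.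

Next comes the level of theory. The geometries stay as they are, and the method of the energy evaluation changes. With the saddle point and the minima on both sides kept as optimised at B3LYP-D3(BJ)/def2-SVP, the barrier in electronic energy above the reactant at its lowest located minimum in the gas phase comes to 39.9 kcal/mol at B3LYP-D3(BJ)/def2-SVP, 43.6 kcal/mol at M06-2X/def2-TZVP, 40.7 kcal/mol at PBE0-D3(BJ)/def2-SVP and 41.1 kcal/mol at ωB97M-V/def2-TZVP.

Each value can also be set against the level that produced the geometries. In one comparison, with B3LYP-D3(BJ)/def2-SVP as the reference, M06-2X/def2-TZVP//B3LYP-D3(BJ)/def2-SVP gives a barrier, counted from the reactant at its lowest located minimum, that is 3.7 kcal/mol higher, in electronic energy in the gas phase. In a second comparison, with B3LYP-D3(BJ)/def2-SVP as the reference, PBE0-D3(BJ)/def2-SVP//B3LYP-D3(BJ)/def2-SVP moves the barrier, counted from the reactant at its lowest located minimum, by no more than 0.8 kcal/mol, in electronic energy in the gas phase: the two values count as about the same.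

What remains is the medium, and the calculation treats it with two continuum models. With the first model, the barrier, counted from the reactant at its lowest located minimum, moves by 0.5 kcal/mol on the way from the gas phase into a conductor-like polarizable continuum model of toluene, at B3LYP-D3(BJ)/def2-SVP, in electronic energy: the two values count as about the same. With the second model, the barrier, counted from the reactant at its lowest located minimum, moves by 0.5 kcal/mol on the way from the gas phase into the SMD (solvation model based on density) continuum model of toluene, at B3LYP-D3(BJ)/def2-SVP, in electronic energy: the two values count as about the same.

Where does the step lead? On the product side, C8 holds O5 through a double bond and both sulfur atoms through single bonds, and the ring sits on S4. The step carries a -13.4 kcal/mol reaction energy at B3LYP-D3(BJ)/def2-SVP in the gas phase, in electronic energy, between the minima at the two ends of the path. It also carries a -14.8 kcal/mol reaction energy at ωB97M-V/def2-TZVP//B3LYP-D3(BJ)/def2-SVP in the gas phase, in electronic energy, between the minima at the two ends of the path.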